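`CC[C@@:9]1(c2ccccc2OC)[CH2:5][C:2](=O)[O:6]1>>CC[C:9](c1ccccc1OC)=[O:6].O=[C:2]=[CH2:5]`

`CC[C@@:9]1(c2ccccc2Cl)[CH2:5][C:2](=O)[O:6]1>>CC[C:9](c1ccccc1Cl)=[O:6].O=[C:2]=[CH2:5]`

The pair shown is made of two reactions of a single class: from left to right as drawn, a [2+2] cycloreversion of a beta-lactone to a ketene and a carbonyl compound each time.

The single change between the two structures is the group on C9: the 2-methoxyphenyl member carries a 2-methoxyphenyl group there, the 2-chlorophenyl member a 2-chlorophenyl group. Within that group, the methoxy group or the chlorine atom stands on the ring carbon next to the one bonded to C9.

Each left-hand side is one molecule, a beta-lactone with a four-membered ring. The ring runs from C9 through C5 and C2 to O6 and back to C9; C5 is a methylene carbon, C2 a carbonyl carbon, and C9 also bears an ethyl group. Each right-hand side is two molecules, an aryl ethyl ketone and a ketene.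

In both members, C5-C9 breaks and O6-C2 breaks, which opens the ring. C9-O6 rises to a double bond, and C5-C2 rises to a double bond.

On the left-hand side, the changed group is bonded directly to C9, an atom whose bonds change, and it stands in the same molecule as all four ring atoms. On the right-hand side, it is still bonded to C9, now the carbonyl carbon of the ketone. The ketene carries no part of the group and is one molecule common to both reactions.

The level B3LYP-D3(BJ)/def2-SVP and electronic energy are common to the four reaction energies; lower means more negative or less positive, and a lower member is named only where the two differ by more than 1.0 kcal/mol; structures are not part of the comparison: reactants and products are the gas-phase ones in both media; right-hand side less left-hand side, taken between the separate, relaxed molecules of the two sides: that is either member's reaction energy.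

In the gas phase the reaction energy of the 2-methoxyphenyl member is 28.5 kcal/mol and that of the 2-chlorophenyl member 30.9 kcal/mol; the difference comes to 2.4 kcal/mol, and the lower value belongs to the 2-methoxyphenyl member.

In a conductor-like polarizable continuum model of toluene, 28.3 kcal/mol is computed as the reaction energy of the 2-methoxyphenyl member, 30.9 kcal/mol as that of the 2-chlorophenyl member; the difference comes to 2.6 kcal/mol, and the lower value belongs to the 2-methoxyphenyl member.

The 2-chlorophenyl member's reaction energy less the 2-methoxyphenyl member's equals the energy of an exchange on paper, in which the 2-chlorophenyl member's reaction runs forwards and the 2-methoxyphenyl member's backwards.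

Between the gas phase and the conductor-like model of toluene the shifts in reaction energy are -0.2 kcal/mol for the 2-methoxyphenyl member, 0.0 kcal/mol for the 2-chlorophenyl member; that takes the difference from +2.4 kcal/mol to +2.6 kcal/mol: a change of 0.2 kcal/mol.

In this class, where 170 pairs of 138 reactions are counted, one reaction energy shifts by 0.2 kcal/mol and a pair's difference by 0.2 kcal/mol (median sizes); in eight pairs out of ten the difference changes by 0.5 kcal/mol at most; a lower member is named in the gas phase in 136 pairs; in the conductor-like model of toluene that member stays lower in 135, gives way in none, and the call is too close in 1; this pair was itself counted.

On a further pair from this class, carry the difference in the gas phase over unchanged; eight times out of ten the difference in the conductor-like model of toluene lies within 0.5 kcal/mol of that; of the 136 ranked pairs the ranking survives in 135; in this class one reaction energy alone shifts no more than a difference changes: 0.2 kcal/mol against 0.2 kcal/mol in the median; the 0.5 kcal/mol reflects how the differences scatter, not how accurate the continuum model is.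

This pair: a change of 0.2 kcal/mol in the difference, within the 0.5 kcal/mol that covers eight pairs in ten; and the 2-methoxyphenyl member keeps the lower reaction energy from the gas phase to the conductor-like model of toluene.

How often such an estimate holds was counted on some computed cases of the class; for further cases it may hold less often.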